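In `Fc1c(F)c(F)c([N:7]=[N+:5]=[N-:6])c(F)c1F`, N7 carries a pentafluorophenyl ring: the ring carbon bonded to N7 stands between two carbons that bear fluorine, and all five other ring positions hold fluorine. N7 is double-bonded to N5, which bears the formal positive charge, and N6 at the end of the chain bears the formal negative charge. In `O=C1OC(=O)[CH:4]=[CH:8]1`, C4 and C8 are joined by a double bond inside a five-membered ring; each carries one hydrogen and is bonded to a carbonyl carbon, and the two carbonyl carbons are linked through the ring oxygen.

The step as drawn is `Fc1c(F)c(F)c([N:7]=[N+:5]=[N-:6])c(F)c1F.O=C1OC(=O)[CH:4]=[CH:8]1>>O=C1OC(=O)[C@H:4]2[N:6]=[N:5][N:7](c3c(F)c(F)c(F)c(F)c3F)[C@@H:8]12`. As drawn, from left to right, this step is a 1,3-dipolar cycloaddition of an azide to an alkene. Two bonds form, N7-C8 and N6-C4, and they close a new five-membered ring of C4, C8, N7, N5 and N6, fused to the anhydride ring through C8-C4. N7-N5 drops to a single bond, and C8-C4 drops to a single bond. The pentafluorophenyl ring stays on N7, and C4 and C8 each keep their hydrogen.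

The saddle point between these structures and the minima on both sides were optimised at B3LYP-D3(BJ)/def2-SVP; every other level here is a single point on those geometries. Two questions are open. How high is the barrier on the way to the product, and how far does that number differ from level to level? Energies are given in electronic energy at B3LYP-D3(BJ)/def2-SVP in the gas phase and a barrier is counted from the separated molecules, unless something else is named.

The names of the levels suggest an order: the dispersion term, then the basis set, then a new functional with a new basis set. For the dispersion term, at B3LYP-D3(BJ)/def2-SVP, in electronic energy, the D3(BJ) dispersion term lowers the barrier, counted from the separated molecules, by 8.9 kcal/mol. Turning to the basis set, going from B3LYP-D3(BJ)/def2-SVP to B3LYP-D3(BJ)/6-31G(d)//B3LYP-D3(BJ)/def2-SVP, in electronic energy in the gas phase, lowers the barrier, counted from the separated molecules, by 1.1 kcal/mol. With functional and basis set both exchanged, going from B3LYP-D3(BJ)/def2-SVP to ωB97M-V/def2-TZVP//B3LYP-D3(BJ)/def2-SVP, in electronic energy in the gas phase, raises the barrier, counted from the separated molecules, by 6.1 kcal/mol.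

For the barriers themselves, the barrier in electronic energy above the separated molecules in the gas phase, always with the saddle point and the minima on both sides as optimised at B3LYP-D3(BJ)/def2-SVP, comes to 8.5 kcal/mol at B3LYP-D3(BJ)/def2-SVP, 17.4 kcal/mol at B3LYP/def2-SVP, 7.4 kcal/mol at B3LYP-D3(BJ)/6-31G(d) and 14.6 kcal/mol at ωB97M-V/def2-TZVP.

The two ends of the path raise a further question: how far does the product lie from the separated starting molecules? The step has a reaction energy that comes to -20.9 kcal/mol in electronic energy between the separate, relaxed molecules of the two sides at B3LYP-D3(BJ)/def2-SVP in the gas phase. Next comes a reaction energy that comes to -12.9 kcal/mol in electronic energy between the separate, relaxed molecules of the two sides at B3LYP/def2-SVP//B3LYP-D3(BJ)/def2-SVP in the gas phase. The exchange of basis set brings a reaction energy that comes to -22.4 kcal/mol in electronic energy between the separate, relaxed molecules of the two sides at B3LYP-D3(BJ)/6-31G(d)//B3LYP-D3(BJ)/def2-SVP in the gas phase. The last entry is a reaction energy that comes to -23.9 kcal/mol in electronic energy between the separate, relaxed molecules of the two sides at ωB97M-V/def2-TZVP//B3LYP-D3(BJ)/def2-SVP in the gas phase.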